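Let us start with what the drawing gives us. On the left stands `N=[C:9](N)[NH2:1]`: C9 carries three nitrogens, one of them doubly bonded and two of them amino nitrogens, and N1 is one of those amino nitrogens. Beside it stands `[H]/[N:5]=[CH:7]/C(N)=O`: C7 is doubly bonded to N5 and carries one hydrogen, the carboxamide group sits directly on C7, and N5 carries a hydrogen of its own. Written as a whole, the step on the board is `N=[C:9](N)[NH2:1].[H]/[N:5]=[CH:7]/C(N)=O>>[H]/N=[C:9](/N)[NH:5][CH:7](C(N)=O)[NH2:1]`.

Now we read the drawing from left to right. On the right-hand side N5 sits on C9 and N1 sits on C7, so C7 bears N1, N5, the carboxamide group and its hydrogen. C7-N1 forms and N5-C9 forms, C9-N1 breaks, and C7-N5 drops to a single bond. C7, N1, C9 and N5 are the reacting atoms, and at the transition state they form a ring of four atoms.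

What would one expect from these structures alone? The forecaster mistook N5 for the best nucleophile present, which is in fact the doubly bonded nitrogen on C9. It thought that C9 would be the electrophilic site of its molecule. The forecaster argued that N1 would be a weak nucleophile. The forecaster expected the N5-C9 contact to develop first. It reasoned that C9-N1 would lengthen decisively only once C9 had gained N5. The forecaster pictured a path in two stages, an addition at C9 and then an expulsion of N1. The forecaster assumed that bond breaking would be the expensive part and that it would lag behind bond formation. The transition state should therefore be late, with C9-N1 already stretched and N5-C9 largely formed. The forecaster concluded that the barrier would come from stretching a carbon-nitrogen bond with no catalyst to shuttle protons. It reasoned that C9 would also resist pyramidalization.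

Now we turn to the calculation. For the heights we draw on the board, what follows is electronic energy at B3LYP-D3(BJ)/def2-SVP in the gas phase wherever nothing else is named, with each barrier counted from the complex of the two partners. As for the bonds, by bond order is meant the Wiberg bond order in the IAO basis.

We walk from the reactant end towards the product end and keep our eyes on three contacts. Let us stop on the climb and look at the distance from N1 to C7 and at the two contacts around C9. 24% into the stretch of the path in which the bonds change, the electronic energy at B3LYP-D3(BJ)/def2-SVP in the gas phase stands at 32.9 kcal/mol above the complex of the two partners; C7-N1 is 1.81 Å long (bond order 0.42), N5-C9 is 2.52 Å long (0.01), C9-N1 is 1.45 Å long (0.96).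

Where does the saddle point come on this stretch? The transition state comes at 57% of the stretch of the path in which the bonds change. The blind forecast that the transition state would be late does not hold: judged by how far the bond changes have come, the transition state is central.

How high is that saddle point? The calculation gives a barrier of 49.0 kcal/mol in electronic energy above the complex of the two partners at B3LYP-D3(BJ)/def2-SVP in the gas phase. Beside it stands a barrier of 49.7 kcal/mol in electronic energy above the complex of the two partners at ωB97M-V/def2-TZVP//B3LYP-D3(BJ)/def2-SVP in the gas phase. Concerning the height, the blind forecast of 38.0 kcal/mol for the barrier in electronic energy above the complex of the two partners at B3LYP-D3(BJ)/def2-SVP in the gas phase was 11.0 kcal/mol too low.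

Next comes the sequence. Do the bonds change together or one after the other? Along the path C7-N1 changes before N5-C9, and along the path C7-N1 changes before C9-N1. Three marks go on the board. C7-N1 is half changed at 31% of the stretch of the path in which the bonds change, N5-C9 is half changed at 64% of that stretch, and C9-N1 is half changed at 64% of that stretch. The forecast that the N5-C9 contact would develop first does not hold: C7-N1 forms ahead of it. Now the pair N5-C9 and C9-N1: the blind forecast that N5-C9 would change before C9-N1 along the path stays open: the calculation does not settle it. The forecast that the path would run in two stages does not hold: the path has a single stage.

We go past the saddle point and read the three contacts once more. 99% into the stretch of the path in which the bonds change, the electronic energy at B3LYP-D3(BJ)/def2-SVP in the gas phase stands at 10.6 kcal/mol above the complex of the two partners; C7-N1 is 1.43 Å long (bond order 1.04), N5-C9 is 1.50 Å long (0.95), C9-N1 is 2.22 Å long (0.06). At 99% of that stretch the path is not yet at its end: the energy there lies 20.0 kcal/mol above the minimum at the product end of the path. The step has a reaction energy of -9.4 kcal/mol in electronic energy between the minima at the two ends of the path at B3LYP-D3(BJ)/def2-SVP in the gas phase.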